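Which groups sit on the reacting atoms of `C[C:5](=O)[O:1]/[CH:8]=[CH:6]\[C:7](c1cccc([N+](=O)[O-])c1)=[O:2]>>C[C:5](=O)[O:2]/[C:7](c1cccc([N+](=O)[O-])c1)=[CH:6]\[CH:8]=[O:1]`?

C5 is the carbonyl carbon of an acetyl group: it carries a methyl group and a doubly bonded oxygen, and it is singly bonded to O1. O1 is the ester oxygen and links C5 to C8. C8 bears one hydrogen and is doubly bonded to C6, which also bears one hydrogen. C6 is joined to C7, a ketone carbon with O2 as its carbonyl oxygen. The other substituent on C7 is a phenyl ring with a nitro group meta to C7.

The step drawn here, read from left to right, is a 1,5-shift of an acyl group between the two oxygens of an enol ester of a 1,3-dicarbonyl compound.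

How are the two oxygens connected? The chain runs from O1 through C8, C6 and C7 to O2, five atoms in all, and C5 is bonded to the O1 end of it.

Which bonds change? O2-C5 forms and O1-C5 breaks, and the acetyl group now stands on O2. Along the chain, O2-C7 drops to a single bond and C7-C6 rises to a double bond. C6-C8 drops to a single bond and C8-O1 rises to a double bond.

What is new in the product? C8, with its one hydrogen, is now an aldehyde carbon with O1 as its carbonyl oxygen. C7 is now a vinylic carbon that carries the ester oxygen O2 beside the nitrophenyl ring.

The two barriers are taken from the reactant at its lowest located minimum; one level serves throughout, B3LYP-D3(BJ)/def2-SVP in the gas phase, for geometries and harmonic frequencies too; in this class one molecule passes through the saddle point. The zero-point energy is the vibrational energy left at absolute zero; the saddle point's share less the starting point's is added to the electronic barrier. This step's barrier: 13.8 kcal/mol in electronic energy, 13.2 kcal/mol with zero-point energy; the correction is -0.6 kcal/mol. The class is counted over 254 steps: their median correction is -0.6 kcal/mol, and four in five of them fall between -0.9 kcal/mol and -0.3 kcal/mol; the step told here lies inside that range. With only the electronic barrier of a further step in hand: take off 0.6 kcal/mol, keep 0.3 kcal/mol as margin; at least four of five counted steps lay inside. Checked on this step itself: 13.2 kcal/mol from the rule, 13.2 kcal/mol from the calculation, a distance of 0.0 kcal/mol, inside the margin.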